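What sits on the reacting atoms in `C[C:3]1([O:8][C:1](=O)C#N)C[CH2:9]1>>C[C:3](C[CH2:9][C:1](=O)C#N)=[O:8]`? The reactant is a cyclopropane ester. Its ring carbon C3 carries a methyl group and the ester oxygen O8. O8 is bonded to C1, the carbonyl carbon of the ester group, and C1 carries a cyano group. C9 is a ring methylene bonded to C3 and to the third ring carbon, a second methylene.

The bonds that change in this step: a carbon-carbon bond forms, a carbon-carbon bond breaks, a carbon-oxygen bond breaks and a carbon-oxygen single bond becomes a double bond; the members of its class, steps that start from one molecule, drawn from two public data sets and recomputed here, share this pattern. The sorting looks at the changing bonds and at which of them share an atom, at nothing beyond in the molecule; the members hold up to 10 non-hydrogen atoms.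

Which bonds change between these atoms? C3-C9 breaks and the three-membered ring opens. C9-C1 forms. C1-O8 breaks, which ends the ester link, and C3-O8 rises to a double bond.

Which atoms make up the ring at the saddle point? C1, O8, C3 and C9 are the reacting atoms, and at the saddle point they form a ring of four atoms.

What is new in the product `C[C:3](=[O:8])C[CH2:9][C:1](=O)C#N`? It is an open chain with two carbonyl groups. C3 is now a ketone carbon with O8 as its oxygen, and C9 now bears C1, whose carbonyl group stands next to the cyano group. Two methylene groups, C9 and the former third ring carbon, link C3 to C1.

In this class one molecule passes through the saddle point; level, geometries and harmonic frequencies: B3LYP-D3(BJ)/def2-SVP; an ideal gas, 298.15 K, 1 atm; barriers count from the minimum at the reactant end of the path. To reach a free energy of activation the electronic barrier is corrected for zero-point energy, for thermal enthalpy and, through minus the temperature times its change, for entropy. For this step the calculation gives 63.0 kcal/mol in electronic energy and 61.5 kcal/mol in free energy: its correction is -1.5 kcal/mol. 101 of this class's steps give a median correction of -2.6 kcal/mol; their middle four fifths span -4.7 kcal/mol to -1.3 kcal/mol; the step told here lies inside that range. Taking 2.6 kcal/mol off the electronic barrier of each of these steps gave the one in free energy to within 2.1 kcal/mol in at least four cases in five: the margin to keep. Here: 63.0 kcal/mol less 2.6 kcal/mol leaves 60.4 kcal/mol, against 61.5 kcal/mol computed: 1.1 kcal/mol apart, inside the margin.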